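What barrier does this cyclopropane step have in two kinds of calculation, and what do I allow for on a next step of its class? Begin with the groups in the drawing, `O[C@@H:6]1C[C@@H:3]1[CH2:4][OH:9]>>O[CH:6](C[CH:3]=[CH2:4])[OH:9]`: C6 carries a hydroxyl group and one hydrogen, while C3 carries one hydrogen and a hydroxymethyl group, whose carbon is C4 and whose oxygen is O9. The steps classed with this one are steps that start from one molecule, taken from two public data sets and computed anew; they share one pattern of bonds with it: a carbon-oxygen bond forms, a carbon-carbon bond breaks, a carbon-oxygen bond breaks and a carbon-carbon single bond becomes a double bond. Membership goes by the changing bonds and by which of them share an atom, not by what else the molecule bears; the largest member has 10 non-hydrogen atoms.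

C3, C6 and an unlabelled methylene carbon make up the three-membered ring of a cyclopropane, and both C3 and C6 are drawn as stereocentres. In this step C3-C6 breaks and the ring opens. O9-C4 breaks as well, and O9-C6 forms, which hands the oxygen O9 from C4 over to C6. C4-C3 rises to a double bond. At the saddle point the reacting atoms form a ring of four atoms. The product is an open chain with no stereocentre: C6 now bears two hydroxyl groups on one carbon, and C3 and C4 make up a new vinyl group, which the former ring methylene joins to C6.

On geometries from B3LYP-D3(BJ)/def2-SVP throughout: electronic energies in the gas phase, with barriers from the minimum at the reactant end of the path. 63.3 kcal/mol at B3LYP-D3(BJ)/def2-SVP, 68.3 kcal/mol at ωB97M-V/def2-TZVP: this step's barrier moves by +5.0 kcal/mol between the two. Its class, 343 steps computed alike, has a median of +3.6 kcal/mol for that change, with eight of ten from +0.9 kcal/mol to +6.6 kcal/mol: this step lies inside that span. For a next step of this class computed alike: add the class's median to the barrier at B3LYP-D3(BJ)/def2-SVP and allow for 3.0 kcal/mol: in eight of ten or more of these steps the sum lay that near the barrier at ωB97M-V/def2-TZVP. This step's own barriers, 63.3 kcal/mol at B3LYP-D3(BJ)/def2-SVP and 68.3 kcal/mol at ωB97M-V/def2-TZVP, differ by 5.0 kcal/mol; with the median added the sum reads 66.9 kcal/mol and misses by 1.4 kcal/mol: within the allowance. This step belongs to the 343 steps counted.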